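In `COC(OC)/[C:7](=[C:4](\C)[CH-:5][N+:2]#[C:3]C)[CH3:9]` the reacting atoms lie at the two ends of a chain. C9 is a methyl carbon on C7, and C7 also carries a dimethoxymethyl group. C3 carries a methyl group of its own and is bonded to N2, which bears the formal positive charge. Next to N2 stands C5, which bears the formal negative charge. C4, between C5 and C7, holds a further methyl group. The reaction as drawn is `COC(OC)/[C:7](=[C:4](\C)[CH-:5][N+:2]#[C:3]C)[CH3:9]>>COC(OC)[C:7](/[C:4](C)=[CH:5]\[N:2]=[CH:3]\C)=[CH2:9]`. The step drawn here, read from left to right, is a [1,6] shift of hydrogen from a methyl group, cis to the dipole on the far carbon of the vinyl group, to the nitrile carbon of a C-vinyl nitrile ylide, giving a 2-azatriene.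

The chain from C9 to C3 counts six atoms, and H9 moves between its two ends: H9-C9 breaks and H9-C3 forms. Along the chain, C9-C7 rises to a double bond, C4-C5 rises to a double bond, C7-C4 drops to a single bond and N2-C3 drops from a triple to a double bond. The formal charges of the reactant are gone in the product, and C9 is now a methylene end.

How high is the saddle point between these two structures? From which minimum is that height counted, and what becomes of the number when the level of theory changes on fixed geometries? Energies are given in electronic energy at ωB97M-V/def2-TZVP//B3LYP-D3(BJ)/def2-SVP in the gas phase and a barrier is counted from the reactant at its lowest located minimum, unless something else is named. For the saddle point of this step, the calculation arrives at a barrier of 12.5 kcal/mol at ωB97M-V/def2-TZVP//B3LYP-D3(BJ)/def2-SVP in the gas phase, in electronic energy, above the reactant at its lowest located minimum.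

The count can also begin elsewhere, since the minimum at the end of the path is a starting point of its own. The same saddle point then carries a barrier of 12.9 kcal/mol at ωB97M-V/def2-TZVP//B3LYP-D3(BJ)/def2-SVP in the gas phase, in electronic energy, above the minimum at the reactant end of the path.

Next the zero returns to the reactant's lowest minimum, and the level of theory is the thing that varies. Across the levels, on the geometries optimised at B3LYP-D3(BJ)/def2-SVP, the saddle point's and those of the minima on both sides, the barrier in electronic energy above the reactant at its lowest located minimum in the gas phase comes to 9.8 kcal/mol at B3LYP-D3(BJ)/def2-SVP, 12.3 kcal/mol at M06-2X/6-311+G(d,p), 11.5 kcal/mol at M06-2X/6-31G(d), 11.0 kcal/mol at ωB97X-D/6-311+G(d,p) and 12.5 kcal/mol at ωB97M-V/def2-TZVP. Three of these levels can also be set directly against the one at which the geometries were optimised. In the first comparison, set against B3LYP-D3(BJ)/def2-SVP, M06-2X/6-311+G(d,p)//B3LYP-D3(BJ)/def2-SVP raises the barrier, counted from the reactant at its lowest located minimum, by 2.5 kcal/mol; both barriers are in electronic energy in the gas phase. In the second, set against B3LYP-D3(BJ)/def2-SVP, M06-2X/6-31G(d)//B3LYP-D3(BJ)/def2-SVP raises the barrier, counted from the reactant at its lowest located minimum, by 1.7 kcal/mol; both barriers are in electronic energy in the gas phase. In the third, set against B3LYP-D3(BJ)/def2-SVP, ωB97X-D/6-311+G(d,p)//B3LYP-D3(BJ)/def2-SVP raises the barrier, counted from the reactant at its lowest located minimum, by 1.2 kcal/mol; both barriers are in electronic energy in the gas phase.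

What remains is where the step leads, from one end of the path to the other. The step has a reaction energy of -26.7 kcal/mol at ωB97M-V/def2-TZVP//B3LYP-D3(BJ)/def2-SVP in the gas phase, in electronic energy, between the minima at the two ends of the path. The same step shows a reaction energy of -20.4 kcal/mol at B3LYP-D3(BJ)/def2-SVP in the gas phase, in electronic energy, between the minima at the two ends of the path.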